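`[CH2:3]1OC(=N[C@H]1CCc1cccc(c1)Cl)N.C1(=O)c2c(cccc2)C(=O)[N:1]1[O:4]`

How high is the barrier of the reaction drawn below, and how long are C3-H3 and H3-O4 at its transition state?

The drawn reaction is `[CH2:3]1OC(=N[C@H]1CCc1cccc(c1)Cl)N.C1(=O)c2c(cccc2)C(=O)[N:1]1[O:4]>>[C@H]1(CCc2cc(Cl)ccc2)[CH:3]OC(N)=N1.c12C([N:1]([OH:4])C(c1cccc2)=O)=O`. The substrate `[C@H]1(N=C(O[CH2:3]1)N)CCc1cccc(Cl)c1` has a five-membered ring. In that ring C3 is a methylene carbon bonded to the ring oxygen. The phthalimide oxyl `C1(c2c(cccc2)C(=O)[N:1]1[O:4])=O` carries its radical oxygen O4 on N1. The products are `c1(Cl)cccc(c1)CC[C@@H]1N=C(O[CH:3]1)N`, with a radical at C3, and `O=C1c2c(cccc2)C([N:1]1[OH:4])=O`, with the former H3 on O4. So C3-H3 breaks and H3-O4 forms. This is a hydrogen atom transfer to the phthalimide N-oxyl radical.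

The forecaster was given the structures, the bonds that change, the method and what was asked, but no number. It reasoned that the ring oxygen gave C3 its only activation. The forecaster thought that the lone pairs of this oxygen were drawn into the conjugated isourea unit. The forecaster inferred that C3-H3 would stay fairly strong. It judged that the oxygen-hydrogen bond formed in the hydroxyphthalimide would be comparatively weak. The step should therefore be mildly uphill. The electrophilic oxyl should still gain polar assistance at the saddle point. The forecaster assumed that some binding between the two partners would be lost as they lined up carbon, hydrogen and oxygen, and that this loss would raise the apparent barrier. A slightly uphill step should give a modestly late transition state, with H3 a little past the midpoint.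

The geometries and energies come from OrbMol v2, which is a neural network potential. The potential stands in for ωB97M-V with def2-TZVPD. A small network taught on like steps at the potential's target DFT level adjusted the electronic energies and left the geometries unchanged. The measure is gas-phase electronic energy, from the partners' complex.

For this step the calculation arrives at a barrier that comes to 25.1 kcal/mol. The blind forecast of 15.0 kcal/mol for the barrier ended up 10.1 kcal/mol too low. Next comes an energy of reaction of 15.8 kcal/mol between the two end minima, the products lying together as one complex. A single arrangement and conformer of the partners was followed, and a lower one is not ruled out.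

The geometries come after the energies. On the oxyl side, the optimised structures have N1-O4 at 1.25 Å at the start of the path, N1-O4 measuring 1.33 Å at the saddle point and N1-O4 measuring 1.36 Å at the product end. Turning to the carbon side of H3, the computation gives C3-H3 at 1.09 Å at the reactant end and C3-H3 measuring 1.30 Å in the transition structure. The forecast of 1.31 Å for C3-H3 ended up 0.01 Å too long. The oxygen side of H3 remains, with an H3-O4 separation of 0.98 Å at the path's end and H3-O4 measuring 1.24 Å at the transition state. The forecast of 1.19 Å for H3-O4 lay 0.05 Å too short. Electronic energies include no zero-point energy, and a hydrogen moves in this step.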